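The question is which bonds change in `N#C[C:4]1=[C:5](C#N)[C@:6]2(c3cccc(Cl)c3)[CH:1]=[CH:8][C@H:7]1[CH2:2][CH2:3]2>>N#C[c:4]1[c:5](C#N)[c:6](-c2cccc(Cl)c2)[cH:1][cH:8][cH:7]1.[CH2:2]=[CH2:3]`, and what barrier the calculation gives this step. A cyano group sits on C4 and another on C5, the two carbons of one drawn double bond. C5 is bonded to the bridgehead C6, which bears no hydrogen and carries a chlorophenyl group with its chlorine meta to the bond to C6. C4 is bonded to the other bridgehead, C7, which carries one hydrogen. C1 and C8 share the other drawn double bond and carry one hydrogen each, with C1 joined to C6 and C8 joined to C7. The third bridge between C6 and C7 is a pair of methylene carbons, C3 on C6 and C2 on C7. As drawn, from left to right, this step is a retro-Diels-Alder loss of an alkene from a bicyclooctadiene to an arene. C6-C3 breaks and C7-C2 breaks in the same step, and the methylene carbons leave as ethene, in which C2-C3 rises to a double bond. No bond forms between atoms that are unbonded in the reactant. C6-C5, C6-C1, C4-C7 and C7-C8, drawn as single bonds in the reactant, gain double-bond character. C5-C4 and C8-C1, drawn as double bonds in the reactant, become bonds of a benzene ring made up of C4, C5, C6, C1, C8 and C7. In this new ring C4 and C5 bear the cyano groups, C6 bears the chlorophenyl group, and C1, C8 and C7 bear one hydrogen each. Electronic energies in the gas phase, barriers from the reactant at its lowest located minimum; both levels on geometries from B3LYP-D3(BJ)/def2-SVP. Between B3LYP/def2-SVP and B3LYP-D3(BJ)/def2-SVP this step's barrier moves by -0.9 kcal/mol: from 29.3 kcal/mol to 28.4 kcal/mol. The class's own record, 112 steps computed alike: a median move of -1.1 kcal/mol, eight of ten from -1.5 kcal/mol to -0.8 kcal/mol: this step lies inside that span. In eight of ten or more of these steps the class's median, added to the barrier at B3LYP/def2-SVP, gave the barrier at B3LYP-D3(BJ)/def2-SVP to within 0.4 kcal/mol: on a next step of the class computed alike allow for that much. For this step the sum is 28.2 kcal/mol and the barrier at B3LYP-D3(BJ)/def2-SVP 28.4 kcal/mol: 0.2 kcal/mol apart, within the allowance; with nothing added the two barriers lie 0.9 kcal/mol apart; this step is one of the 112 steps counted.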